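`N#CC[C@@H:5]1[CH2:2][C@H:10]2[CH:11]=[CH:6][C@@H:8]1[CH:1]=[CH:9]2>>N#CC[CH:5]=[CH2:2].[cH:10]1[cH:11][cH:6][cH:8][cH:1][cH:9]1`

`Clc1cccc([C@H:5]2[CH2:2][C@H:10]3[CH:11]=[CH:6][C@@H:8]2[CH:1]=[CH:9]3)c1>>Clc1cccc([CH:5]=[CH2:2])c1.[cH:10]1[cH:11][cH:6][cH:8][cH:1][cH:9]1`

Taken from left to right as drawn, each of the two reactions is a retro-Diels-Alder loss of an alkene from a bicyclooctadiene to an arene.

One group separates the two structures: the substituent on C5, a cyanomethyl group in the cyanomethyl member and a 3-chlorophenyl group in the 3-chlorophenyl member. On the left-hand side, each member is a single molecule, a bicyclic frame with bridgehead carbons C10 and C8. Three bridges of two carbons run between those bridgeheads: the saturated C5-C2 and the double bonds C11-C6 and C1-C9. On the right-hand side, each member is two molecules: benzene, whose ring is made of C10, C11, C6, C8, C1 and C9, and a terminal alkene built on C5 and C2.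

Two single bonds are gone in both members: C10-C2 and C8-C5. C5-C2 rises to a double bond. C10-C11, C10-C9, C6-C8 and C8-C1 gain double-bond character as ring bonds of benzene. C11-C6 and C1-C9 stop being isolated double bonds and become ring bonds of benzene as well.

The changed group stands directly on C5, an atom whose bonds change. On the left-hand side, C5 holds it alongside C2 and C8; on the right-hand side, it is a substituent on the alkene carbon C5, with C2 as the methylene end. In the cyanomethyl member, one methylene carbon lies between C5 and the cyano group. In the 3-chlorophenyl member, a ring carbon is bonded directly to C5, and the chlorine stands meta to that carbon.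

Structures are not part of the comparison: reactants and products are those optimised at B3LYP-D3(BJ)/def2-SVP for both levels; one definition serves both members: right-hand side less left-hand side, taken between the separate, relaxed molecules of the two sides; lower means further towards the negative; at 1.0 kcal/mol or less apart, two reaction energies are too close to call; the reaction energies compared are electronic ones, for the gas phase.

At M06-2X/def2-TZVP the reaction energy of the cyanomethyl member is -2.8 kcal/mol and that of the 3-chlorophenyl member -6.8 kcal/mol; the two differ by 4.0 kcal/mol, with the 3-chlorophenyl member the lower.

Taken at ωB97M-V/def2-TZVP, the reaction energy is 0.6 kcal/mol in the cyanomethyl member's case and -2.7 kcal/mol in the 3-chlorophenyl member's: a difference of 3.3 kcal/mol, and the 3-chlorophenyl member lies lower.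

The 3-chlorophenyl member's reaction energy less the cyanomethyl member's equals the energy of an exchange on paper, in which the 3-chlorophenyl member's reaction runs forwards and the cyanomethyl member's backwards.

As the level changes, the cyanomethyl member's reaction energy shifts by +3.4 kcal/mol, the 3-chlorophenyl member's by +4.1 kcal/mol; the difference between the two changes by 0.7 kcal/mol, from -4.0 kcal/mol to -3.3 kcal/mol.

For this class the count runs over 130 pairs, which draw on 110 reactions: signs aside, the median is 3.3 kcal/mol for a reaction energy's shift and 0.1 kcal/mol for a difference's change, and 0.5 kcal/mol bounds the change in eight pairs out of ten; a lower member is named at M06-2X/def2-TZVP in 66 pairs; at ωB97M-V/def2-TZVP that member stays lower in 62, gives way in none, and the call is too close in 4; this pair is one of the pairs counted for the class.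

For one more pair from the class, take the difference as it stands at M06-2X/def2-TZVP and use that value at ωB97M-V/def2-TZVP: eight pairs out of ten stay within 0.5 kcal/mol; in 62 of the 66 ranked pairs the lower member stays the same; for a single reaction energy the median shift is 3.3 kcal/mol: at least twice a difference's 0.1 kcal/mol; the 0.5 kcal/mol reflects how the differences scatter, not how accurate either level is.

Carried over unchanged, this pair's difference would be off by 0.7 kcal/mol, outside the 0.5 kcal/mol allowed; the ranking is the same both times: the 3-chlorophenyl member lies lower at M06-2X/def2-TZVP and at ωB97M-V/def2-TZVP.

How often such an estimate holds was counted on some computed cases of the class; for further cases it may hold less often.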